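`C[c:4]1o[c:3](C)[cH:6][cH:1]1.C1CC([CH:9]=[O:7])C1`

Drawing first. The five-membered ring of the left partner has its oxygen flanked by C3 and C4, each carrying a methyl group, while C1 and C6 carry only hydrogen. The other partner is an aldehyde: C9 carries a cyclobutyl group and a double bond to O7. The step as drawn: `C[c:4]1o[c:3](C)[cH:6][cH:1]1.C1CC([CH:9]=[O:7])C1>>C[C@@:4]12O[C@@:3](C)([CH:6]=[CH:1]1)[O:7][C@@H:9]2C1CCC1`.

C4-C9 is a new bond, and C3-O7 is a new bond. C1-C6 rises to a double bond, while C4-C1, C6-C3 and C9-O7 each drop to a single bond. C3 ends up bound to two oxygens. The transition state is the exo one, its reacting atoms in a ring of six atoms.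

The step drawn here, read from left to right, is a hetero-Diels-Alder reaction of a diene with a heterodienophile.

The forecaster reasoned that the furan ring would give up its aromatic stabilization and the carbonyl group a strong double bond. It thought the two new single bonds would only partly repay this, so the reaction should be mildly exothermic; that inference is mistaken, since a loss only partly repaid would make the reaction endothermic. The forecaster expected the two methyl groups to push the reaction energy more negative and to lower the barrier. The forecaster judged the unactivated aldehyde a reluctant partner; it expected this to keep the barrier up.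

Now the energies. Unless something else is named, barriers are counted from the separated molecules and given in electronic energy, in the gas phase, at ωB97M-V/def2-TZVP//B3LYP-D3(BJ)/def2-SVP.

The calculation has a barrier that comes to 21.8 kcal/mol in electronic energy above the separated molecules at ωB97M-V/def2-TZVP//B3LYP-D3(BJ)/def2-SVP in the gas phase. The blind forecast of 26.0 kcal/mol for the barrier in electronic energy above the separated molecules at ωB97M-V/def2-TZVP//B3LYP-D3(BJ)/def2-SVP in the gas phase was 4.2 kcal/mol too high.

Next, the kind of energy. With zero-point energy the saddle point shows a barrier that comes to 23.5 kcal/mol in electronic energy with zero-point energy above the separated molecules at ωB97M-V/def2-TZVP//B3LYP-D3(BJ)/def2-SVP in the gas phase. Enthalpy comes in as a barrier that comes to 22.5 kcal/mol in enthalpy above the separated molecules at ωB97M-V/def2-TZVP//B3LYP-D3(BJ)/def2-SVP in the gas phase. Harmonic free energy gives a barrier that comes to 37.5 kcal/mol in free energy (harmonic, 1 atm) above the separated molecules at ωB97M-V/def2-TZVP//B3LYP-D3(BJ)/def2-SVP in the gas phase.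

The treatment of low modes after Grimme places each vibration's entropy between that of a harmonic oscillator and that of a free rotor, closer to the rotor the softer the vibration, and keeps zero-point energy and enthalpy harmonic. This treatment gives a barrier that comes to 37.6 kcal/mol in free energy (low modes after Grimme, 1 atm) above the separated molecules at ωB97M-V/def2-TZVP//B3LYP-D3(BJ)/def2-SVP in the gas phase. Changing the standard state brings a barrier that comes to 35.7 kcal/mol in free energy (low modes after Grimme, 1 M) above the separated molecules at ωB97M-V/def2-TZVP//B3LYP-D3(BJ)/def2-SVP in the gas phase. The harmonic counterpart is a barrier that comes to 35.6 kcal/mol in free energy (harmonic, 1 M) above the separated molecules at ωB97M-V/def2-TZVP//B3LYP-D3(BJ)/def2-SVP in the gas phase.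

The other starting point is the complex of the two partners, the minimum at the reactant end of the path. Counting from there, the calculation has a barrier that comes to 28.3 kcal/mol in electronic energy above the complex of the two partners at ωB97M-V/def2-TZVP//B3LYP-D3(BJ)/def2-SVP in the gas phase. The same zero carries a barrier that comes to 31.3 kcal/mol in free energy (low modes after Grimme, 1 M) above the complex of the two partners at ωB97M-V/def2-TZVP//B3LYP-D3(BJ)/def2-SVP in the gas phase.

Where does the step lead? It ends with a -1.9 kcal/mol reaction energy in electronic energy between the separate, relaxed molecules of the two sides at ωB97M-V/def2-TZVP//B3LYP-D3(BJ)/def2-SVP in the gas phase. The blind forecast of -7.0 kcal/mol for the reaction energy in electronic energy between the separate, relaxed molecules of the two sides at ωB97M-V/def2-TZVP//B3LYP-D3(BJ)/def2-SVP in the gas phase was 5.1 kcal/mol too low. The path has a 4.5 kcal/mol reaction energy in electronic energy between the minima at the two ends of the path at ωB97M-V/def2-TZVP//B3LYP-D3(BJ)/def2-SVP in the gas phase. The same path also shows an 11.6 kcal/mol reaction energy in electronic energy between the minima at the two ends of the path at B3LYP-D3(BJ)/def2-SVP in the gas phase.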